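We begin at the reactant end of the path, with both molecules on the board and every reacting atom labelled: `Fc1ccc([N:6]=[N+:8]=[N-:2])cc1.CCOC(=O)C[C:7]#[CH:1]>>CCOC(=O)C[c:7]1[n:6](-c2ccc(F)cc2)[n:8][n:2][cH:1]1`.

As drawn, from left to right, this step is a 1,3-dipolar cycloaddition of an azide to an alkyne.

Let us read the left side first. N6 carries the fluorinated benzene ring and is bonded to N8, and N8 is bonded to the terminal N2. N8 bears the positive formal charge, N2 the negative one. On the alkyne, C1 carries the hydrogen, and C7 carries the methylene group that leads on to the ethyl ester. C7 and C1 are joined by the triple bond. At this end of the path N6 and C7 share no bond, and neither do N2 and C1.

Now we look across the arrow. N6-C7 forms and N2-C1 forms, and these two new bonds close a ring through N6, N8, N2, C1 and C7. The new ring on the right of the arrow has five members. In it, N6 keeps its benzene ring, C7 keeps its methylene group and C1 keeps its hydrogen, so the nitrogen with the benzene ring stands right next to the carbon with the ester chain. The ester group and the fluorine carry no labels at all, on either side of the arrow.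

Two conventions go on the board at this point, for the numbers to come. For everything along the path, the level is B3LYP-D3(BJ)/def2-SVP in the gas phase, the energies are given in electronic energy and a barrier is counted from the complex of the two partners, unless something else is named. By bond order is meant the Wiberg bond order in the IAO basis, by charge the IAO charge.

Where along the path does the transition state lie? The transition state comes at 29% of the stretch of the path in which the bonds change.

Let us read N6-C7 and N2-C1 there. 29% of the way along the stretch of the path in which the bonds change, the electronic energy at B3LYP-D3(BJ)/def2-SVP in the gas phase lies 20.2 kcal/mol above the complex of the two partners; N6-C7 measures 2.26 Å (bond order 0.25), N2-C1 measures 2.09 Å (0.34).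

How high is the barrier for this step? The calculation gives a barrier of 20.2 kcal/mol at B3LYP-D3(BJ)/def2-SVP in the gas phase, in electronic energy, above the complex of the two partners. Right beside it we write a barrier of 25.0 kcal/mol at ωB97M-V/def2-TZVP//B3LYP-D3(BJ)/def2-SVP in the gas phase, in electronic energy, above the complex of the two partners.

Does this transition state count as early or late? Early or late is judged here by the bond orders: on average the two forming bonds have come 23% of their way at the transition state (early under 40%, late over 60%), which makes it early; the place on the way, in per cent of the stretch, is a second measure. The path runs in one stage.

Then we read N6-C7 and N2-C1 again. 75% of the way along the stretch of the path in which the bonds change, the electronic energy at B3LYP-D3(BJ)/def2-SVP in the gas phase lies 19.2 kcal/mol below the complex of the two partners; N6-C7 measures 1.78 Å (bond order 0.84), N2-C1 measures 1.53 Å (1.06).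

The path goes on beyond the point at 75% of that stretch: the energy there is still 44.0 kcal/mol above the minimum at the product end of the path. For the step as a whole, the calculation has a -63.2 kcal/mol reaction energy at B3LYP-D3(BJ)/def2-SVP in the gas phase, in electronic energy, between the minima at the two ends of the path.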